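The question asks which bonds change in the step `O=[C:8]1[CH2:6][CH:1]=[C:5](Cl)[C@H:3](c2ccccc2)[O:9]1>>O=[C:8]=[O:9].Cl/[C:5]([CH:1]=[CH2:6])=[CH:3]\c1ccccc1` and how high its barrier is.

C3 carries the phenyl group and one hydrogen, and it is bonded to the ring oxygen O9. Its other ring neighbour is C5, which bears the chlorine. C5 is doubly bonded to C1, a ring carbon with one hydrogen, and C1 is joined to the methylene carbon C6. C6 is bonded to C8, the carbonyl carbon of the ester group, and C8 is bonded to O9, so the ring counts six atoms: C8, C6, C1, C5, C3 and O9. C3 is thus the one ring carbon that holds both the phenyl group and the ring oxygen, and C6 stands between C1 and the carbonyl carbon.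

Two ring bonds must break to free carbon dioxide: C6-C8 and C3-O9. These are the two ring bonds that tie C8 and O9 to the four ring carbons. The carbonyl oxygen on C8 carries no label and stays doubly bonded to C8. O9-C8 rises to a double bond, so C8 ends with two double bonds to oxygen, and that unit is `O=C=O`.

The four remaining carbons, C6, C1, C5 and C3, form an open chain. C6-C1 rises to a double bond and C5-C3 rises to a double bond, while C1-C5 drops to a single bond. The product of this chain is the diene `[CH2:6]=[CH:1]/[C:5](Cl)=[CH:3]/c1ccccc1`, with a methylene end at C6, the chlorine on C5 and the phenyl group on C3. C3, a stereocentre in the lactone as drawn, is a doubly bonded carbon in the diene. As drawn, the chlorine and the phenyl group stand on the same side of that double bond.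

No structure was relaxed in a solvent: each number there rests on single points at the gas-phase geometries and is set against the gas phase; energies are electronic, at B3LYP-D3(BJ)/def2-SVP, the barrier counted from the minimum at the reactant end of the path; 0.5 kcal/mol or less counts as about the same. For this step, the calculation finds a barrier of 34.4 kcal/mol in the gas phase. With the conductor-like model, acetonitrile lowers the barrier by 3.4 kcal/mol; toluene lowers it by 1.8 kcal/mol. With SMD, acetonitrile lowers the barrier by 2.4 kcal/mol; toluene lowers it by 1.2 kcal/mol. The two continuum models part most for acetonitrile: SMD gives a barrier 1.0 kcal/mol higher than the conductor-like model. The charges are IAO charges. The labelled atoms are the ring atoms as drawn, C1, C3, C5, C6, C8 and O9: C6-C8 and C3-O9 break, C6-C1, C5-C3 and O9-C8 each rises to a double bond, and C1-C5 drops to a single bond. Signs aside, the labelled atoms bear about as much charge at the transition state as at the reactant end of the path. Of every 100 steps computed alike whose labelled atoms bear about as much charge, signs aside, at the transition state, acetonitrile in the conductor-like model lowers the barrier in 51, leaves it about the same in 33 and raises it in 16: this step is one of the 51 with the lower barrier; in SMD acetonitrile lowers this step's barrier. B3LYP-D3(BJ)/def2-SVP puts this step's gas-phase barrier too low: on the same geometries ωB97M-V/def2-TZVP gives 42.1 kcal/mol.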